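`COC(=O)[c:10]1[n:7][n:8][cH:11][n:4][n:1]1.C[C:9]#[C:5]Br`

Bonds to make: C10-C5 and C11-C9, in `COC(=O)[c:10]1[n:7][n:8][cH:11][n:4][n:1]1.C[C:9]#[C:5]Br>>COC(=O)[C@:10]12[N:7]=[N:8][C@H:11]([N:4]=[N:1]1)[C:9](C)=[C:5]2Br`. As drawn, from left to right, this step is a Diels-Alder reaction of an azine with an alkyne. The azine is a six-membered ring running C10, N7, N8, C11, N4, N1 and back to C10, with its four nitrogens in two adjacent pairs. C10 carries the methyl ester group, C11 carries a hydrogen, and these two ring carbons stand opposite each other. The alkyne is a short chain: C9 bears a methyl group, C5 bears bromine, and C5-C9 is the triple bond between them. C10-C5 joins the ester-bearing carbon to the bromine-bearing carbon; C11-C9 joins the hydrogen-bearing carbon to the methyl-bearing carbon. Nothing breaks outright in the drawing. C5-C9 drops to a double bond. C10-N1, C10-N7, N4-C11 and N8-C11 each drop to a single bond, and N1-N4 and N7-N8 each rise to a double bond. The new skeleton is bicyclic: C10 and C11 are bridgeheads with four single bonds each, linked by three two-atom bridges, N1-N4, N7-N8 and C5-C9. The geometries come from B3LYP-D3(BJ)/def2-SVP; the barriers, electronic energies in the gas phase, count from the separated molecules. This step's barrier reads 13.5 kcal/mol at B3LYP-D3(BJ)/def2-SVP and 15.8 kcal/mol at B3LYP-D3(BJ)/def2-TZVP, a move by +2.3 kcal/mol. In its class the 182 steps computed alike have a median move of +3.0 kcal/mol; eight of ten moves range from +2.5 kcal/mol to +4.0 kcal/mol: this step lies under the lower end of that span. The class's median added to the barrier at B3LYP-D3(BJ)/def2-SVP estimates the barrier at B3LYP-D3(BJ)/def2-TZVP for a next step computed alike, 1.0 kcal/mol being the allowance: no fewer than eight of ten counted steps lay within the allowance. Left as it stands, this step's 13.5 kcal/mol at B3LYP-D3(BJ)/def2-SVP lies 2.3 kcal/mol from its barrier at B3LYP-D3(BJ)/def2-TZVP; counting the median in, the sum is 16.5 kcal/mol, the distance 0.7 kcal/mol: within the allowance; the allowance is the greater distance from the median to an end of the span, so a step past the end nearer the median may still lie within it. The 182 steps counted include this step.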